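`CC[N-:6]/[N+:4](C)=[N:7]/C.CO[CH:1]=[CH2:8]`

Two bonds have to be made, N7-C1 and N6-C8, and the labels in `CC[N-:6]/[N+:4](C)=[N:7]/C.CO[CH:1]=[CH2:8]>>CC[N:6]1[N:4](C)[N:7](C)[C@@H:1](OC)[CH2:8]1` say which ends meet. C1-C8 drops to a single bond, and N7-N4 drops to a single bond as well. Read off the drawing, N6, N4, N7, C1 and C8 are then linked in a ring of five atoms, with the methoxy group on C1. As drawn, from left to right, this step is a 1,3-dipolar cycloaddition of an azimine to an alkene.

What has to be known next is the height of the barrier, but which height? Quoted in which kind of energy? Counted from which starting point? Does the number move with either choice?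

The terms come before any number: here the level is ωB97M-V/def2-TZVP//B3LYP-D3(BJ)/def2-SVP in the gas phase, energies are told in electronic energy and a barrier is measured from the separated molecules, save where something else is named. On these terms the step faces a 21.3 kcal/mol barrier at ωB97M-V/def2-TZVP//B3LYP-D3(BJ)/def2-SVP in the gas phase, in electronic energy, above the separated molecules.

Is bare electronic energy enough? Zero-point energy is the vibrational energy that a molecule keeps even in its lowest quantum state. With it included, the step carries a 22.7 kcal/mol barrier at ωB97M-V/def2-TZVP//B3LYP-D3(BJ)/def2-SVP in the gas phase, in electronic energy with zero-point energy, above the separated molecules. Enthalpy comes next, with a 22.0 kcal/mol barrier at ωB97M-V/def2-TZVP//B3LYP-D3(BJ)/def2-SVP in the gas phase, in enthalpy, above the separated molecules. Then free energy: the calculation has a 36.0 kcal/mol barrier at ωB97M-V/def2-TZVP//B3LYP-D3(BJ)/def2-SVP in the gas phase, in free energy (harmonic, 1 atm), above the separated molecules. Can the low modes be left harmonic? The other treatment of them leads to a 36.2 kcal/mol barrier at ωB97M-V/def2-TZVP//B3LYP-D3(BJ)/def2-SVP in the gas phase, in free energy (low modes after Grimme, 1 atm), above the separated molecules. And which standard state applies? The other standard state brings a 34.1 kcal/mol barrier at ωB97M-V/def2-TZVP//B3LYP-D3(BJ)/def2-SVP in the gas phase, in free energy (harmonic, 1 M), above the separated molecules and a 34.3 kcal/mol barrier at ωB97M-V/def2-TZVP//B3LYP-D3(BJ)/def2-SVP in the gas phase, in free energy (low modes after Grimme, 1 M), above the separated molecules.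

One question is still open: where does the count start? The two partners also meet in a complex, and from there the step shows a 22.7 kcal/mol barrier at ωB97M-V/def2-TZVP//B3LYP-D3(BJ)/def2-SVP in the gas phase, in electronic energy, above the complex of the two partners. In free energy the same zero carries a 25.5 kcal/mol barrier at ωB97M-V/def2-TZVP//B3LYP-D3(BJ)/def2-SVP in the gas phase, in free energy (low modes after Grimme, 1 atm), above the complex of the two partners. How far apart do the two zeros lie at the level of the geometries? Counted from the complex of the two partners the barrier in electronic energy at B3LYP-D3(BJ)/def2-SVP in the gas phase is 3.5 kcal/mol higher than counted from the separated molecules. The depth of the complex is no sharp number here: in a double-zeta basis close partners borrow each other's basis functions, and that lowers both the complex and the transition state by a few kcal/mol against the separated molecules.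

And where does the step lead? The path has a reaction energy of -24.1 kcal/mol at B3LYP-D3(BJ)/def2-SVP in the gas phase, in electronic energy, between the minima at the two ends of the path. It also has a reaction energy of -29.7 kcal/mol at ωB97M-V/def2-TZVP//B3LYP-D3(BJ)/def2-SVP in the gas phase, in electronic energy, between the minima at the two ends of the path.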